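I start with the drawing: `CO[Si](OC)(OC)/[CH:8]=[CH:5]/[O:1][CH2:3][CH:7]=[CH2:2]>>CO[Si](OC)(OC)[C@H:8]([CH2:2][CH:7]=[CH2:3])[CH:5]=[O:1]`. The silicon with its three methoxy groups sits on C8. C8 is double-bonded to C5, and C5 carries O1. O1 holds the allyl chain at C3, and C7 links C3 to the terminal carbon C2.

Now I commit to the changes. C8-C2 forms. O1-C3 breaks. C5-O1 rises to a double bond, and C3-C7 rises to a double bond. C8-C5 drops to a single bond, and C7-C2 drops to a single bond. As drawn, from left to right, this step is a Claisen-type [3,3]-sigmatropic rearrangement of an allyl vinyl or allyl aryl ether, sulfide or amine. The reacting atoms form a ring of six atoms at the transition state, and its shape is a boat.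

How high should that boat stand? The forecaster reasoned from the unsubstituted parent. It expected the silyl group on C8 to lower that barrier slightly. It expected the boat to push the barrier back up against a chair. And where should the step end? The forecaster argued that the carbon-oxygen pi bond and carbon-carbon sigma bond gained should outweigh the carbon-carbon pi bond and carbon-oxygen sigma bond lost. The forecaster expected a silyl group next to the carbonyl to temper that energy release a little.

Now I need an energy. Energies are given in electronic energy at ωB97M-V/def2-TZVP//B3LYP-D3(BJ)/def2-SVP in the gas phase and a barrier is counted from the reactant at its lowest located minimum, unless something else is named. The calculation gives a 39.2 kcal/mol barrier at ωB97M-V/def2-TZVP//B3LYP-D3(BJ)/def2-SVP in the gas phase, in electronic energy, above the reactant at its lowest located minimum. The blind forecast of 33.0 kcal/mol for the barrier in electronic energy above the reactant at its lowest located minimum at ωB97M-V/def2-TZVP//B3LYP-D3(BJ)/def2-SVP in the gas phase turned out 6.2 kcal/mol too low.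

Where does the count start? The minimum at the reactant end of the path is a starting point of its own. From it I get a 39.2 kcal/mol barrier at ωB97M-V/def2-TZVP//B3LYP-D3(BJ)/def2-SVP in the gas phase, in electronic energy, above the minimum at the reactant end of the path.

I keep the structures and change the level. Level after level on the same structures (the saddle point and the minima on both sides, from B3LYP-D3(BJ)/def2-SVP), the barrier in electronic energy above the reactant at its lowest located minimum in the gas phase reads 33.1 kcal/mol at B3LYP-D3(BJ)/def2-SVP, 40.6 kcal/mol at M06-2X/def2-TZVP, 40.6 kcal/mol at ωB97X-D/def2-SVP, 38.9 kcal/mol at ωB97X-D/def2-TZVP and 39.2 kcal/mol at ωB97M-V/def2-TZVP. I take the shifts one at a time. Going from B3LYP-D3(BJ)/def2-SVP to M06-2X/def2-TZVP//B3LYP-D3(BJ)/def2-SVP, in electronic energy in the gas phase, raises the barrier, counted from the reactant at its lowest located minimum, by 7.5 kcal/mol. Next, going from B3LYP-D3(BJ)/def2-SVP to ωB97X-D/def2-SVP//B3LYP-D3(BJ)/def2-SVP, in electronic energy in the gas phase, raises the barrier, counted from the reactant at its lowest located minimum, by 7.5 kcal/mol. Then, going from B3LYP-D3(BJ)/def2-SVP to ωB97X-D/def2-TZVP//B3LYP-D3(BJ)/def2-SVP, in electronic energy in the gas phase, raises the barrier, counted from the reactant at its lowest located minimum, by 5.8 kcal/mol.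

Now the medium. At B3LYP-D3(BJ)/def2-SVP, in electronic energy, a conductor-like polarizable continuum model of acetonitrile in place of the gas phase lowers the barrier, counted from the reactant at its lowest located minimum, by 1.9 kcal/mol. Next, at B3LYP-D3(BJ)/def2-SVP, in electronic energy, the SMD (solvation model based on density) continuum model of acetonitrile in place of the gas phase lowers the barrier, counted from the reactant at its lowest located minimum, by 1.8 kcal/mol. Then the last medium: at B3LYP-D3(BJ)/def2-SVP, in electronic energy, the SMD (solvation model based on density) continuum model of toluene in place of the gas phase moves the barrier, counted from the reactant at its lowest located minimum, by 0.9 kcal/mol: the two values count as about the same.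

I finish with where the step leads. The path gives a -14.9 kcal/mol reaction energy at ωB97M-V/def2-TZVP//B3LYP-D3(BJ)/def2-SVP in the gas phase, in electronic energy, between the minima at the two ends of the path. I also have a -14.6 kcal/mol reaction energy at B3LYP-D3(BJ)/def2-SVP in the gas phase, in electronic energy, between the minima at the two ends of the path. Reactant and product give a -15.0 kcal/mol reaction energy at ωB97M-V/def2-TZVP//B3LYP-D3(BJ)/def2-SVP in the gas phase, in electronic energy, between the reactant and the product, each at its lowest located minimum. The blind forecast of -16.0 kcal/mol for the reaction energy in electronic energy between the reactant and the product, each at its lowest located minimum at ωB97M-V/def2-TZVP//B3LYP-D3(BJ)/def2-SVP in the gas phase turned out 1.0 kcal/mol too low, which counts as a hit.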